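`CC[CH:3]=[C:8]=O.CC(C)[CH:7]=[C:2]=O`

Bonds to sort out, by label: C3-C2, C8-C7, C3-C8 and C7-C2, all in `CC[CH:3]=[C:8]=O.CC(C)[CH:7]=[C:2]=O>>CC[C@H:3]1[C:8](=O)[C@H:7](C(C)C)[C:2]1=O`. As drawn, from left to right, this step is a [2+2] cycloaddition of two ketenes to a cyclobutane-1,3-dione.

Two ketenes, then, each a chain of two carbons and an oxygen held by two double bonds. The left-hand molecule is ethylketene, `CC[CH:3]=[C:8]=O`: C3 carries an ethyl group and one hydrogen and is double-bonded to C8, and C8 has C3 and its oxygen as its two neighbours. The right-hand molecule is isopropylketene, `CC(C)[CH:7]=[C:2]=O`: C7 carries an isopropyl group and one hydrogen and is double-bonded to C2, and C2 has C7 and its oxygen as its two neighbours. These two molecules are the whole left side of the arrow.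

Two bonds form, both between the molecules. C3-C2 forms, joining the substituted carbon of ethylketene to the carbonyl carbon of isopropylketene. C8-C7 forms, joining the carbonyl carbon of ethylketene to the substituted carbon of isopropylketene. The pairing is crosswise: C3 gets no bond to C7, and C8 gets no bond to C2. Inside the ketenes, C3-C8 drops to a single bond and C7-C2 drops to a single bond. Both carbon-oxygen double bonds are drawn unchanged on the two sides of the arrow, and no atom is lost.

New in `CC[C@H:3]1[C:8](=O)[C@H:7](C(C)C)[C:2]1=O` is a ring of four carbons, running C3, C8, C7, C2, in which the two ketone carbons alternate with the two substituted carbons. C3 now bears its ethyl group and hydrogen on a drawn stereocentre, and C7 bears its isopropyl group and hydrogen on another.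

In this class two molecules meet at the saddle point; level, geometries and harmonic frequencies: B3LYP-D3(BJ)/def2-SVP; ideal gases, 298.15 K, 1 atm each; barriers count from the separated molecules. The Gibbs free energy of activation is the electronic barrier plus the changes in zero-point energy and thermal enthalpy, plus the entropy term, which is minus the temperature times the change in entropy. This reaction's barrier: 14.0 kcal/mol in electronic energy, 27.6 kcal/mol in free energy; the correction is +13.6 kcal/mol. Two molecules become one unit at the saddle point, so free motion turns into vibration: the entropy term alone comes to +12.8 kcal/mol. Four in five of 99 counted reactions of the class show a correction from +12.9 kcal/mol to +14.7 kcal/mol, median +13.8 kcal/mol; here it lies inside that range. A margin of 0.9 kcal/mol around the electronic barrier plus 13.8 kcal/mol took in at least four in five of these reactions: keep it for a further reaction. For this reaction the sum is 27.8 kcal/mol, the computed barrier 27.6 kcal/mol: a gap of 0.2 kcal/mol, inside the margin.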